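On seeing the structures the forecaster thought that the oxygen end of the nitrone would be its more nucleophilic end. The reaction as drawn is `CC[N+:7](=[CH2:5])[O-:9].C/[CH:1]=[CH:6]/[N+](=O)[O-]>>CC[N:7]1[CH2:5][C@@H:1](C)[C@H:6]([N+](=O)[O-])[O:9]1`. The step drawn here, read from left to right, is a 1,3-dipolar cycloaddition of a nitrone to an alkene. Partner A is `[CH2:5]=[N+:7]([O-:9])CC`, which bears C5, N7 and O9, and partner B is `C/[CH:1]=[CH:6]/[N+](=O)[O-]`, which bears C1 and C6.

Which atoms carry what in the drawing? C5 is a methylene end, joined by a double bond to N7, and N7 bears the ethyl group and a formal positive charge. O9 is bonded to N7 and has a formal negative charge. C1 bears the methyl group, C6 bears the nitro group, and a trans double bond joins them. Two bonds form, C5-C1 and O9-C6. The double bonds C5-N7 and C1-C6 each drop to a single bond. The product is a five-membered ring of N7, C5, C1, C6 and O9, and the formal charges on N7 and O9 are gone.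

What should the saddle point look like? The forecaster reasoned that the nitro group would pull density from C6 and make C1 the electrophilic carbon. It reasoned that the two ends of the nitrone would differ in electronic character. It expected C5-C1 to be considerably more advanced than O9-C6. The forecaster thought that O9 would still have to approach the carbon carrying the nitro group, so the O9-C6 distance should stay long. The forecaster judged that one advanced bond and one long bond would mean an early transition state.

How high should the climb be? The forecaster assumed that free energy in the gas phase would carry a large entropic penalty for bringing two molecules together. It reasoned that a barrier counted from the separated molecules would include this penalty.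

How long are the new bonds at the saddle point? This endo structure is a true saddle, with a single imaginary frequency of 439i cm-1. The optimised geometry has C5-C1 at 2.00 Å at the transition state. The forecast of 2.12 Å for C5-C1 came out 0.12 Å too long, which counts as a hit. The oxygen end of the nitrone shows O9-C6 at 2.28 Å. The forecast of 2.50 Å for O9-C6 came out 0.22 Å too long. In the closed ring the calculation has C5-C1 at 1.54 Å at the product end of the path and O9-C6 at 1.38 Å. Across the saddle, C5-C1 makes up 90% of the stretching of the two forming bonds in the imaginary mode, and O9-C6 makes up 10% of the stretching of the two forming bonds in the imaginary mode.

How far have the bonds come? The bond orders are of Wiberg's kind, in the IAO basis and the charges are IAO charges, at B3LYP-D3(BJ)/def2-SVP. The new bonds stand at a bond order of 0.50 for C5-C1 at the transition state and a bond order of 0.25 for O9-C6. The three bonds of the reacting frame carry a bond order of 1.30 for C5-N7, a bond order of 1.40 for C1-C6 and a bond order of 1.33 for N7-O9. On the scale of the whole path, C5-C1 stands at 51% of its change in bond order, and O9-C6 stands at 24% of its change in bond order. The two forming bonds have made 37% of their change in bond order on average. The same structure has a synchronicity of 0.63 at the transition state. The blind forecast that the transition state would be early holds: this is an early transition state. Along the path the bonds change in one stage, and along the path O9-C6 lags behind C5-C1.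

How much charge has moved by then? Partner A has given up 0.16 e of charge at the transition state, and partner B has taken up 0.16 e of charge at the transition state. Atom by atom, the nitrone oxygen starts from a charge of -0.51 e on O9 at the reactant end of the path and reaches a charge of -0.38 e on O9 at the transition state. Its carbon starts from a charge of -0.26 e on C5 at the reactant end of the path and reaches a charge of -0.19 e on C5 at the transition state. On the alkene, one carbon starts from a charge of -0.09 e on C1 at the reactant end of the path and reaches a charge of -0.12 e on C1 at the transition state. The other shows a charge of -0.09 e on C6 at the reactant end of the path and a charge of -0.09 e on C6 at the transition state.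

What do the orbitals of the two molecules offer? Partner A has the HOMO of partner A at -6.1 eV at B3LYP-D3(BJ)/def2-SVP and the LUMO of partner A at -0.7 eV at B3LYP-D3(BJ)/def2-SVP. Partner B has the HOMO of partner B at -8.0 eV at B3LYP-D3(BJ)/def2-SVP and the LUMO of partner B at -2.4 eV at B3LYP-D3(BJ)/def2-SVP. Paired across the two molecules, the gap from the HOMO of partner A to the LUMO of partner B at B3LYP-D3(BJ)/def2-SVP, 3.7 eV, is smaller than the gap from the HOMO of partner B to the LUMO of partner A at B3LYP-D3(BJ)/def2-SVP, 7.3 eV.

What does it cost to reach this geometry? The level is ωB97M-V/def2-TZVP//B3LYP-D3(BJ)/def2-SVP in the gas phase, the energies are given in free energy (harmonic, 1 M) and a barrier is counted from the separated molecules, unless something else is named. Deformation is the price of entry, and the calculation counts 14.7 kcal/mol of electronic energy to distort partner A into its transition-state shape at B3LYP-D3(BJ)/def2-SVP in the gas phase, next to 12.8 kcal/mol of electronic energy to distort partner B into its transition-state shape at B3LYP-D3(BJ)/def2-SVP in the gas phase. Once deformed, the two meet with an electronic interaction energy of -25.6 kcal/mol between the two distorted partners at the transition state at B3LYP-D3(BJ)/def2-SVP in the gas phase.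

Where does the step end? The two sides of the drawn reaction are separated by a reaction energy that comes to -20.5 kcal/mol between the separate, relaxed molecules of the two sides, in free energy (harmonic, 1 M) at ωB97M-V/def2-TZVP//B3LYP-D3(BJ)/def2-SVP in the gas phase.

How high, then, is the barrier? The bare starting figure is a 2.0 kcal/mol barrier above the separated molecules, in electronic energy at B3LYP-D3(BJ)/def2-SVP in the gas phase. Turning to free energy, keeping the structures of the saddle point and of the minima on both sides as B3LYP-D3(BJ)/def2-SVP gave them, the barrier in free energy (harmonic, 1 M) above the separated molecules in the gas phase is 15.3 kcal/mol at B3LYP-D3(BJ)/def2-SVP, 20.2 kcal/mol at M06-2X/6-311+G(d,p), 19.6 kcal/mol at PBE0-D3(BJ)/def2-TZVP, 17.7 kcal/mol at ωB97X-D/def2-SVP and 22.9 kcal/mol at ωB97M-V/def2-TZVP. The blind forecast of 23.0 kcal/mol for the barrier in free energy (harmonic, 1 M) above the separated molecules at ωB97M-V/def2-TZVP//B3LYP-D3(BJ)/def2-SVP in the gas phase came out 0.1 kcal/mol too high, which counts as a hit.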